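Two molecules are drawn, and the groups on their reacting atoms can be read straight off the structures. In the nitrone `C1CC1[N+:8](=[CH2:6])[O-:3]`, N8 bears a cyclopropyl ring and a formal positive charge. It is joined by a double bond to C6, a methylene end with two hydrogens, and by a single bond to O3, which bears the formal negative charge. In the alkyne `COC(=O)C[C:1]#[CH:7]`, the triple bond runs between C7, which bears one hydrogen, and C1, which bears none. A methylene group stands on C1 and links it to the methyl ester group.

The step as drawn is `C1CC1[N+:8](=[CH2:6])[O-:3].COC(=O)C[C:1]#[CH:7]>>COC(=O)C[C:1]1=[CH:7][O:3][N:8](C2CC2)[CH2:6]1`.

As drawn, from left to right, this step is a 1,3-dipolar cycloaddition of a nitrone to an alkyne.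

The drawing settles which bonds change. Two bonds form: C6-C1 joins the methylene end to the alkyne carbon that bears the side chain, and O3-C7 joins the oxygen to the alkyne carbon that bears the hydrogen. C6-N8 drops to a single bond, and C1-C7 is drawn triple on the left and double on the right. The formal charges on N8 and O3 are gone on the right. The product as drawn holds a ring of five atoms. Its members are N8, O3, C7, C1 and C6, with the cyclopropyl ring still on N8 and the ester side chain still on C1.

Energies and bond orders now come from the calculation. What follows is electronic energy at B3LYP-D3(BJ)/def2-SVP in the gas phase, with each barrier counted from the complex of the two partners, wherever nothing else is named. By bond order is meant the Wiberg bond order in the IAO basis, by charge the IAO charge. The path runs in one stage.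

Where on the path does the transition state lie? The transition state is reached at 41% of the stretch of the path in which the bonds change.

How far have the bond changes come there? Judged by how far the bond changes have come at the transition state, 34% on average (under 40% early, over 60% late), the transition state is early; the per cent of the stretch says where it lies on the way, which is another measure.

The atoms to watch at that place are C6 and C1 on one side, O3 and C7 on the other. What lengths and bond orders do C6-C1 and O3-C7 have at the transition state, and what is the energy there? 41% into the stretch of the path in which the bonds change, the electronic energy at B3LYP-D3(BJ)/def2-SVP in the gas phase stands at 16.6 kcal/mol above the complex of the two partners; C6-C1 is 2.14 Å long (bond order 0.37), O3-C7 is 2.11 Å long (0.33).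

How high is the barrier? The calculation gives a 16.6 kcal/mol barrier in electronic energy above the complex of the two partners at B3LYP-D3(BJ)/def2-SVP in the gas phase, and beside it stands a 19.8 kcal/mol barrier in electronic energy above the complex of the two partners at ωB97M-V/def2-TZVP//B3LYP-D3(BJ)/def2-SVP in the gas phase.

The two new bonds remain to be followed to the close of the stretch. What do C6-C1 and O3-C7 look like where the stretch ends? 100% into the stretch of the path in which the bonds change, the electronic energy at B3LYP-D3(BJ)/def2-SVP in the gas phase stands at 30.5 kcal/mol below the complex of the two partners; C6-C1 is 1.54 Å long (bond order 0.96), O3-C7 is 1.45 Å long (0.99).

The point at 100% of that stretch is not the path's end: its energy stands 9.1 kcal/mol above the minimum at the product end of the path. The calculation arrives at a reaction energy that comes to -39.6 kcal/mol in electronic energy between the minima at the two ends of the path at B3LYP-D3(BJ)/def2-SVP in the gas phase.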